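How does this oxygen-bridged ring system come apart, and how high is the climb on the way?

Let us begin with the drawing, and it helps to copy it out by hand: `CC(C)O[C:4]1=[CH:1][C@H:2]2O[C@@H:3]1[CH:7]=[CH:9]2>>CC(C)O[C:4]#[CH:1].o1[cH:2][cH:9][cH:7][cH:3]1`. On the left, the isopropoxy group sits on C4, and C4 carries a double bond to C1, which bears a single hydrogen. C1 is joined to the bridgehead C2, and C4 is joined to the other bridgehead, C3. The bridging oxygen links C2 and C3. From those bridgeheads another arm runs through C9 and C7, which share a double bond. The carbon skeleton is a six-membered ring, and the oxygen spans across it.

On the right stand two separate molecules. One is the alkyne, in which C4 still carries the isopropoxy group and is now triply bonded to C1. The other is furan, with the oxygen in its ring and C2, C9, C7 and C3 around it.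

As drawn, from left to right, this step is a retro-Diels-Alder loss of an alkyne from a 7-oxanorbornadiene to a furan.

Now mark up your copy. C2-C1 and C3-C4 are the two bonds that break, and each is a single bond on the left. C4-C1 is a double bond on the left and a triple bond on the right. C2-C9 and C7-C3 are single bonds on the left and ring bonds of the furan on the right, and C9-C7 is a double bond on the left and a ring bond of the furan on the right.

What would one expect from these structures alone? A forecaster tried exactly that, with no numbers to hand. The forecaster reasoned that the two bonds would break in a single event through one transition state, so the path should run in one stage. The forecaster reasoned that the isopropoxy group would make C4 the stabilised end of the forming alkyne. It thought that the ether oxygen could stabilise partial positive character at C4 as C3-C4 stretched. The forecaster concluded that C3-C4 would lengthen first and that C2-C1 would follow. It reasoned that the bridged framework and the forming furan ring would help the step, and that the alkyne would be a poor partner. The forecaster guessed a figure for the barrier from that balance. The forecaster reasoned that the product side would not lie strongly downhill, and that the two bonds would have to stretch before the furan ring formed; it concluded that the transition state should be central.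

Now we turn to the calculation. The level is B3LYP-D3(BJ)/def2-SVP in the gas phase and the energies are given in electronic energy, unless something else is named; a barrier is counted from the minimum at the reactant end of the path. Bond orders are Wiberg bond orders in the IAO basis and charges are IAO charges.

Read each point of the path in the same way: the position, the energy, then the length and bond order of each breaking bond. Keep your eye on the two bridgehead bonds, since those are the ones you marked as breaking. Start near the opening of the stretch. 2% into the stretch of the path in which the bonds change, the electronic energy at B3LYP-D3(BJ)/def2-SVP in the gas phase stands at 7.9 kcal/mol above the minimum at the reactant end of the path; C2-C1 is 1.71 Å long (bond order 0.90), C3-C4 is 1.61 Å long (0.90).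

Next we go to the top of the climb. Where does the transition state lie? The transition state lies at 54% of the stretch of the path in which the bonds change. Now look at the same two bonds at that spot and compare them with your notes: 54% into the stretch of the path in which the bonds change, the electronic energy at B3LYP-D3(BJ)/def2-SVP in the gas phase stands at 40.1 kcal/mol above the minimum at the reactant end of the path; C2-C1 is 2.24 Å long (bond order 0.35), C3-C4 is 2.09 Å long (0.39).

From this point, at 54% of that stretch the path is not yet at its end: the energy there lies 26.1 kcal/mol above the minimum at the product end of the path. Between the two ends, the calculation finds a reaction energy in electronic energy between the minima at the two ends of the path at B3LYP-D3(BJ)/def2-SVP in the gas phase that comes to 14.0 kcal/mol.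

And how high is the climb, which was your second question? The path carries a barrier in electronic energy above the minimum at the reactant end of the path at B3LYP-D3(BJ)/def2-SVP in the gas phase that comes to 40.1 kcal/mol. Beside it stands a barrier in electronic energy above the minimum at the reactant end of the path at ωB97M-V/def2-TZVP//B3LYP-D3(BJ)/def2-SVP in the gas phase that comes to 45.5 kcal/mol.

The blind forecast of 31.0 kcal/mol for the barrier in electronic energy above the minimum at the reactant end of the path at B3LYP-D3(BJ)/def2-SVP in the gas phase came out 9.1 kcal/mol too low. Turning to the shape of the path, the blind forecast that the path would run in one stage holds: the path runs in one stage. As for the place of the saddle point, the forecast that the transition state would be central does not hold: judged by how far the bond changes have come, the transition state is late.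

That leaves one thing to ask of your two marked bonds. Do they change together or one after the other? C2-C1 is half changed at 44% of the stretch of the path in which the bonds change, and C3-C4 is half changed at 48% of that stretch. The blind forecast that C3-C4 would change before C2-C1 along the path has the numbers leaning against it: they put C2-C1 ahead, most clearly in length, though not by enough on every measure for a firm call.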